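The bonds to be made and broken in `C[C@@H:5]1[O:3][CH:8]=[C:7]1C(F)F>>C/[CH:5]=[C:7](\C(F)F)[CH:8]=[O:3]` lie among four labelled atoms: O3-C5 breaks, O3-C8 rises to a double bond, C7-C5 rises to a double bond, and C8-C7 drops to a single bond. The step drawn here, read from left to right, is a four-electron ring opening of a 2H-oxete. The reactant is a four-membered ring of one oxygen and three carbons, running O3, C8, C7, C5 and back to O3. O3 is bonded to C5 and C8. C8 and C7 are the two carbons of the ring's double bond. C5 is the saturated ring carbon: it carries a methyl group and one hydrogen, and it is the one stereocentre drawn. C8 carries one hydrogen and no other substituent. C7 carries the difluoromethyl group, whose carbon stands outside the ring and bears two fluorine atoms and one hydrogen. The methyl and difluoromethyl groups stand on neighbouring ring carbons, C5 and C7, and the bonds that attach them are absent from the list of changes. Reactant and product contain the same atoms. The product `C/[CH:5]=[C:7](/[CH:8]=[O:3])C(F)F` is an open chain. New in it are an aldehyde at C8, with O3 as a carbonyl oxygen bonded to C8 alone, and a carbon-carbon double bond between C5 and C7. C5 bears the methyl group and one hydrogen and is no longer a stereocentre; C7 bears the difluoromethyl group and the aldehyde carbon C8. As drawn, the methyl group stands on the same side of the C5-C7 double bond as the difluoromethyl group, opposite the aldehyde. Electronic energies in the gas phase, barriers from the reactant at its lowest located minimum; both levels on geometries from B3LYP-D3(BJ)/def2-SVP. This step's barrier is 28.0 kcal/mol at M06-2X/def2-TZVP and 25.2 kcal/mol at ωB97M-V/def2-TZVP: it moves by -2.8 kcal/mol. Among the 206 steps of its class computed alike the median move is -2.7 kcal/mol; between -3.1 kcal/mol and -2.3 kcal/mol lie eight of ten: this step lies inside that span. For a next step of this class computed alike: add the class's median to the barrier at M06-2X/def2-TZVP and allow for 0.4 kcal/mol: so near the sum came to the barrier at ωB97M-V/def2-TZVP in eight of ten or more of these steps. On this step itself 28.0 kcal/mol with the median added gives 25.3 kcal/mol, 0.1 kcal/mol from the 25.2 kcal/mol at ωB97M-V/def2-TZVP: within that allowance.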